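`COc1ccccc1CC[S@H+:7][SiH2-:1]>>COc1ccccc1CC[S:7][SiH3:1]`

`C1CCC(CC[S@@H+:7][SiH2-:1])C1>>C1CCC(CC[S:7][SiH3:1])C1`

Taken from left to right as drawn, each of the two reactions is a shift of a hydrogen from sulfur to silicon in the Lewis adduct of a silylene with a single thiol molecule, the second half of the insertion into the S-H bond, computed in the gas phase.

Both reactions have the same working end: a sulfur, S7, bonded to a silicon, Si1, with a two-carbon chain running off S7. On the left-hand side of each, S7 carries H7 and a formal positive charge, and Si1 carries two hydrogens and a formal negative charge. Read as a drawing, that gives three bonds at S7 and opposite charges on two neighbouring atoms. On the right-hand side of each, the charges are gone: S7 is a neutral sulfur with two bonds, one to the chain and one to Si1, and Si1 is a neutral silicon with three hydrogens, the former H7 among them. The Si1-H7 bond is new on the right-hand side, and the S7-H7 bond is gone. The two members differ in the group at the end of the chain. In the 2-methoxyphenyl member it is a benzene ring with a methoxy group on the ring carbon next to the one holding the chain. In the cyclopentyl member it is a saturated five-membered carbon ring. On both sides of each reaction, this group hangs on the methylene carbon that is not bonded to S7, two carbons away from that sulfur.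

Reaction energies are ranked with their signs, the more negative being the lower, and not ranked at 1.0 kcal/mol or less apart; one definition serves both members: right-hand side less left-hand side, taken between the reactant and the product, each at its lowest located minimum; the structures of reactants and products were optimised once, at B3LYP-D3(BJ)/def2-SVP, and both levels use them; gas phase and electronic energy are common to the four reaction energies.

Taken at M06-2X/def2-TZVP, the reaction energy is -42.7 kcal/mol in the 2-methoxyphenyl member's case and -45.0 kcal/mol in the cyclopentyl member's; the two differ by 2.3 kcal/mol, with the cyclopentyl member the lower.

For the reaction energy at ωB97M-V/def2-TZVP the calculation returns -42.2 kcal/mol for the 2-methoxyphenyl member and -44.2 kcal/mol for the cyclopentyl member; the difference comes to 2.0 kcal/mol, and the lower value belongs to the cyclopentyl member.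

Run the cyclopentyl member's reaction forwards and the 2-methoxyphenyl member's backwards, on paper: the energy of that exchange is the cyclopentyl member's reaction energy less the 2-methoxyphenyl member's.

The 2-methoxyphenyl member's reaction energy shifts by +0.5 kcal/mol between M06-2X/def2-TZVP and ωB97M-V/def2-TZVP; the cyclopentyl member's shifts by +0.8 kcal/mol; the difference between the two changes by 0.3 kcal/mol, from -2.3 kcal/mol to -2.0 kcal/mol.

Within the class (123 counted pairs from 117 reactions), one reaction energy shifts by 0.6 kcal/mol and a pair's difference by 0.1 kcal/mol (median sizes); in eight pairs out of ten the difference changes by 0.3 kcal/mol at most; a lower member is named at M06-2X/def2-TZVP in 66 pairs; at ωB97M-V/def2-TZVP that member stays lower in 60, gives way in none, and the call is too close in 6; this pair is one of the pairs counted for the class.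

On a further pair from this class, carry the difference at M06-2X/def2-TZVP over unchanged; eight times out of ten the difference at ωB97M-V/def2-TZVP lies within 0.3 kcal/mol of that; of the 66 ranked pairs the ranking survives in 60; one reaction energy alone shifts by 0.6 kcal/mol in the median, at least double the 0.1 kcal/mol of a difference; what is measured is the change of level, not the error of either level.

In this pair the difference changes by 0.3 kcal/mol, within the rule's 0.3 kcal/mol; at M06-2X/def2-TZVP as at ωB97M-V/def2-TZVP, the lower reaction energy belongs to the cyclopentyl member.

How often such an estimate holds was counted on some computed cases of the class; for further cases it may hold less often.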